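In `C[C:7]1=[C:2](O)C[CH:9](O)[C:1]1=O` the reacting atoms all lie in a ring of five carbons. C1 is the carbonyl carbon. C7, next to it, bears a methyl group and is drawn with a double bond to C2, which bears a hydroxyl group. C9 sits on the other side of C1 and bears a hydroxyl group and a hydrogen. An unlabelled methylene carbon links C9 to C2.

What has to happen to reach `C[C:7](=[C:1]=O)[C:2]1(O)C[CH:9]1O`? The C9-C1 bond breaks and the C9-C2 bond forms. C9, C2 and the methylene carbon then make up a ring of three carbons in the product, with both hydroxyl groups still in place. The bond C2-C7 drops to a single bond, and C1-C7 rises to a double bond. C1 keeps its oxygen, so it ends with two double bonds, one to C7 and one to oxygen, outside the small ring.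

How do the reacting atoms lie at the saddle point? C9 leaves C1 and arrives at C2, and C7 joins those two carbons, so the reacting atoms form a ring of four atoms there: C9, C1, C7 and C2.

How high is the barrier of this step, and what does each level make of it? A convention is needed before any energy: barriers are counted from the minimum at the reactant end of the path; unless something else is named they are given in electronic energy, in the gas phase, at B3LYP-D3(BJ)/def2-SVP.

On the geometries found there, with the saddle point and the minima on both sides kept as optimised at B3LYP-D3(BJ)/def2-SVP, the barrier in electronic energy above the minimum at the reactant end of the path in the gas phase comes to 75.6 kcal/mol at B3LYP-D3(BJ)/def2-SVP, 77.5 kcal/mol at M06-2X/def2-TZVP and 79.2 kcal/mol at ωB97M-V/def2-TZVP.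

What lies at the far end of the path? At the geometry's own level the calculation arrives at a reaction energy in electronic energy between the minima at the two ends of the path at B3LYP-D3(BJ)/def2-SVP in the gas phase that comes to 46.2 kcal/mol. The next level in turn yields a reaction energy in electronic energy between the minima at the two ends of the path at M06-2X/def2-TZVP//B3LYP-D3(BJ)/def2-SVP in the gas phase that comes to 42.2 kcal/mol. The third level has a reaction energy in electronic energy between the minima at the two ends of the path at ωB97M-V/def2-TZVP//B3LYP-D3(BJ)/def2-SVP in the gas phase that comes to 45.1 kcal/mol.

What remains is the distance of each single-point barrier from the one at the geometry's own level. For the same saddle point, going from B3LYP-D3(BJ)/def2-SVP to M06-2X/def2-TZVP//B3LYP-D3(BJ)/def2-SVP, in electronic energy in the gas phase, raises the barrier, counted from the minimum at the reactant end of the path, by 1.9 kcal/mol. Likewise, going from B3LYP-D3(BJ)/def2-SVP to ωB97M-V/def2-TZVP//B3LYP-D3(BJ)/def2-SVP, in electronic energy in the gas phase, raises the barrier, counted from the minimum at the reactant end of the path, by 3.6 kcal/mol.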